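Which groups sit on or next to the reacting atoms? The drawing answers from its structures: `C[C:1]1=[CH:5][CH:9]=[C:8](c2ccco2)[CH2:10][S:4](=O)(=O)[CH2:3]1>>C[C:1](/[CH:5]=[CH:9]\[C:8](c1ccco1)=[CH2:10])=[CH2:3].O=[S:4]=O`.

What stands around the sulfur? In the reactant, `C[C:1]1=[CH:5][CH:9]=[C:8](c2ccco2)[CH2:10][S:4](=O)(=O)[CH2:3]1`, S4 carries two oxo oxygens and is bonded to two methylene carbons, C3 and C10. Each of these bears two hydrogens and no other group. Their neighbours differ. C3 is bonded to C1, which bears a methyl group. C10 is bonded to C8, which bears a furan ring, joined through the furan carbon next to the furan oxygen.

What links those two neighbours? C1 and C8 are joined through C5 and C9, and each of these two carbons bears one hydrogen. The molecule has one ring of seven atoms apart from the furan: six carbons and one sulfur. Its two double bonds are C5-C1 and C8-C9, and the single bond C9-C5 stands between them.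

As drawn, from left to right, this step is a cheletropic loss of sulfur dioxide from a 2,7-dihydrothiepine 1,1-dioxide to a hexa-1,3,5-triene whose middle double bond is cis along the chain.

Which bonds break? C10-S4 breaks and C3-S4 breaks. Two bonds break, and no bond forms between atoms that were apart. S4 leaves with its two oxygens as `O=S=O`.

What happens along the carbon chain? C10-C8 rises to a double bond, C9-C5 rises to a double bond, and C1-C3 rises to a double bond. C8-C9 drops to a single bond, and C5-C1 drops to a single bond.

What remains as the carbon product? It is `[CH2:3]=[C:1](C)/[CH:5]=[CH:9]\[C:8](=[CH2:10])c1ccco1`, an open chain of six carbons that runs C3, C1, C5, C9, C8, C10, with double and single bonds alternating along it. C3 and C10 are its two methylene ends. The methyl group stays on C1 and the furan ring stays on C8, so each of the two groups sits on an inner chain carbon right next to a methylene end.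

At B3LYP-D3(BJ)/def2-SVP in the gas phase: electronic energies, counted from the minimum at the reactant end of the path; a bond's progress is the share made of its change in Wiberg bond order between the path's two ends. 20.5 kcal/mol up to the saddle point, +13.7 kcal/mol from end to end of the path. The saddle point has C10-S4 at 2.04 Å (bond order 0.51) and C3-S4 at 2.57 Å (bond order 0.18).

56%: so far, on the mean, the two breaking bonds have come at the saddle point; over 106 steps of the class, computed alike, the median is 64%, and the middle eight tenths run from 59% to 67%: this step lies under the lower end of that span. Cut in two at their median reaction energy, +12.3 kcal/mol, these steps part so: the less uphill half has its saddle points at a median of 63%, the other half at 65%: 2 points apart, the less uphill half the less far along, but step by step the tie is weak (a correlation of +0.47 between reaction energy and progress; under +0.50): in this class the two halves do not part clearly; this step is of the more uphill half. Three classes, computed alike and ordered by their median reaction energies, each with that median and, behind it, the median of how far the bonds have come at its saddle points: a 1,3-dipolar cycloaddition of a nitrile sulfide to a nitrile, 61 steps: -51.8 kcal/mol, 19%; a [2+2] cycloaddition of a ketene with an alkene to a cyclobutanone, 53 steps: -28.4 kcal/mol, 41%; this step's class, 106 steps: +12.3 kcal/mol, 64%. On a next step of this step's class allow for 5 points to either side of the class's median: eight of ten or more of its steps lie within that. On the same geometries the more reliable ωB97M-V/def2-TZVP gives this step a barrier of 37.7 kcal/mol and a reaction energy of +25.0 kcal/mol. At ωB97M-V/def2-TZVP the median reaction energy for this step's class would be about +22 kcal/mol in place of +12.3 kcal/mol.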